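How high is the barrier of this step, when one saddle point can be quoted as so many different numbers?

Let us begin with the drawing: `CCCC[S:4]C.C[CH:3](C)[Cl:6]>>CCCC[S@+:4](C)[CH:3](C)C.[Cl-:6]`. Sulfur S4 carries a butyl group and a methyl group. Carbon C3 carries two methyl groups, a hydrogen and the chlorine Cl6. The new bond S4-C3 forms and C3-Cl6 breaks. The left side shows two neutral molecules, and the right side shows a sulfonium cation and a chloride anion. As drawn, from left to right, this step is a bimolecular alkylation of a sulfide by an alkyl halide to a sulfonium salt.

What would you expect before any calculation? The forecaster pictured sulfur attacking C3 from the side opposite Cl6. It reasoned that the two methyl groups on C3 would raise the barrier. It thought chloride would be an adequate leaving group, short of an excellent one. It expected charge separation to develop at the transition state. It guessed a height for the barrier from these points. The forecaster argued that the sulfonium ion should itself be a good alkylating agent. It reasoned that a medium of moderate polarity would not strongly favour an ion pair made from neutral molecules. It expected the step to end uphill.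

Now we can turn to the barrier itself. Energies are given in electronic energy at ωB97M-V/def2-TZVP//B3LYP-D3(BJ)/ma-def2-SVP (with p functions on hydrogen) in a conductor-like polarizable continuum model of acetonitrile, unless something else is named, and a barrier is counted from the separated molecules; the geometries were optimised in that medium too. For this saddle point the calculation gives a 22.6 kcal/mol barrier in electronic energy above the separated molecules at ωB97M-V/def2-TZVP//B3LYP-D3(BJ)/ma-def2-SVP (with p functions on hydrogen) in a conductor-like polarizable continuum model of acetonitrile. For the height of this saddle point, the blind forecast of 28.0 kcal/mol for the barrier in electronic energy above the separated molecules at ωB97M-V/def2-TZVP//B3LYP-D3(BJ)/ma-def2-SVP (with p functions on hydrogen) in a conductor-like polarizable continuum model of acetonitrile lies 5.4 kcal/mol over the calculated value.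

That is one number of several, so take the kinds of energy one at a time. Start with zero-point energy, which gives a 22.1 kcal/mol barrier in electronic energy with zero-point energy above the separated molecules at ωB97M-V/def2-TZVP//B3LYP-D3(BJ)/ma-def2-SVP (with p functions on hydrogen) in a conductor-like polarizable continuum model of acetonitrile. Enthalpy comes next, with a 22.8 kcal/mol barrier in enthalpy above the separated molecules at ωB97M-V/def2-TZVP//B3LYP-D3(BJ)/ma-def2-SVP (with p functions on hydrogen) in a conductor-like polarizable continuum model of acetonitrile. Free energy brings a 32.4 kcal/mol barrier in free energy (harmonic, 1 atm) above the separated molecules at ωB97M-V/def2-TZVP//B3LYP-D3(BJ)/ma-def2-SVP (with p functions on hydrogen) in a conductor-like polarizable continuum model of acetonitrile.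

The low modes deserve a word of explanation. The treatment after Grimme places each vibration's entropy between that of a harmonic oscillator and that of a free rotor, closer to the rotor the softer the vibration, while zero-point energy and enthalpy stay harmonic. With that treatment you arrive at a 33.8 kcal/mol barrier in free energy (low modes after Grimme, 1 atm) above the separated molecules at ωB97M-V/def2-TZVP//B3LYP-D3(BJ)/ma-def2-SVP (with p functions on hydrogen) in a conductor-like polarizable continuum model of acetonitrile.

The standard state is the remaining switch. The harmonic route then has a 30.5 kcal/mol barrier in free energy (harmonic, 1 M) above the separated molecules at ωB97M-V/def2-TZVP//B3LYP-D3(BJ)/ma-def2-SVP (with p functions on hydrogen) in a conductor-like polarizable continuum model of acetonitrile. The Grimme route then has a 31.9 kcal/mol barrier in free energy (low modes after Grimme, 1 M) above the separated molecules at ωB97M-V/def2-TZVP//B3LYP-D3(BJ)/ma-def2-SVP (with p functions on hydrogen) in a conductor-like polarizable continuum model of acetonitrile.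

Now change the method alone. Keeping the structures of the saddle point and of the minima on both sides as B3LYP-D3(BJ)/ma-def2-SVP (with p functions on hydrogen) gave them, the barrier in electronic energy above the separated molecules in a conductor-like polarizable continuum model of acetonitrile is 13.3 kcal/mol at B3LYP-D3(BJ)/ma-def2-SVP (with p functions on hydrogen), 16.1 kcal/mol at B3LYP-D3(BJ)/def2-TZVP, 23.6 kcal/mol at M06-2X/def2-TZVP, 22.6 kcal/mol at ωB97X-D/def2-TZVP and 22.6 kcal/mol at ωB97M-V/def2-TZVP.

Where does the step lead? The path ends with a reaction energy in electronic energy between the minima at the two ends of the path at ωB97M-V/def2-TZVP//B3LYP-D3(BJ)/ma-def2-SVP (with p functions on hydrogen) in a conductor-like polarizable continuum model of acetonitrile that comes to -4.9 kcal/mol. Beside it stands a reaction energy in electronic energy between the minima at the two ends of the path at B3LYP-D3(BJ)/ma-def2-SVP (with p functions on hydrogen) in a conductor-like polarizable continuum model of acetonitrile that comes to -8.6 kcal/mol. The two sides have a reaction energy in electronic energy between the separate, relaxed molecules of the two sides at ωB97M-V/def2-TZVP//B3LYP-D3(BJ)/ma-def2-SVP (with p functions on hydrogen) in a conductor-like polarizable continuum model of acetonitrile that comes to -0.6 kcal/mol. The blind forecast of 6.0 kcal/mol for the reaction energy in electronic energy between the separate, relaxed molecules of the two sides at ωB97M-V/def2-TZVP//B3LYP-D3(BJ)/ma-def2-SVP (with p functions on hydrogen) in a conductor-like polarizable continuum model of acetonitrile lies 6.6 kcal/mol over the calculated value.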